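Look at this drawing with me, the one a forecaster was handed with no calculation behind it: `C/[N:7]=[N+:1](\C)[N-:8]C.C[C:4]#[C:5]C(F)F>>C[N:7]1[N:1](C)[N:8](C)[C:5](C(F)F)=[C:4]1C`. The forecaster's first thought was that turning pi bonding into two sigma bonds would make the step exothermic. As drawn, from left to right, this step is a 1,3-dipolar cycloaddition of an azimine to an alkyne. Partner A is `C/[N:7]=[N+:1](\C)[N-:8]C`, which bears N1, N7 and N8, and partner B is `C[C:4]#[C:5]C(F)F`, which bears C4 and C5. Read the structures before going on. In partner A the three nitrogens form a chain and each carries a methyl group, with the formal plus charge on N1 and the formal minus charge on N8. In partner B a triple bond joins C4 and C5, with a methyl group on C4 and a difluoromethyl group on C5.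

How would the two new bonds compare? The forecaster mistook N8 for the nucleophilic end of the dipole, whose two ends, N7 and N8, are in fact alike by resonance. It argued that the difluoromethyl group would pull on the alkyne and lower its empty orbital. It expected C4, the carbon remote from that group, to carry the larger coefficient in that orbital. The forecaster concluded that N7-C4 should be shorter than N8-C5 despite the supposedly less nucleophilic N7.

And the height of the climb? The forecaster judged that an azimine would be a reactive dipole with a small separation between its frontier orbitals and those of the alkyne. It expected the bending of the alkyne to cost little. The methyl groups on the nitrogens and the two groups on the alkyne should raise the barrier a little, the forecaster assumed.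

What would the transition state look like? The forecaster reasoned that a strongly exothermic step with long forming bonds would have a central transition state.

Now the calculation. It locates a saddle point with a single imaginary frequency of 294i cm-1. Start with the bond at C4: the optimised structure has N7-C4 at 2.15 Å at the transition state. The forecast of 2.20 Å for N7-C4 was 0.05 Å too long, which counts as a hit. And the bond at C5? Here the structure has N8-C5 at 2.19 Å. The forecast of 2.32 Å for N8-C5 was 0.13 Å too long, which counts as a hit. N7-C4 at the transition state, 2.15 Å, is shorter than N8-C5, 2.19 Å. Compare these values with N7-C4 at 1.41 Å at the product end of the path and N8-C5 at 1.43 Å.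

Lengths are one measure, and bonding is another: by bond order is meant the Wiberg bond order in the IAO basis, by charge the IAO charge, at B3LYP-D3(BJ)/def2-SVP. How far have the bonds come? The saddle point carries N7-C4 with a bond order of 0.33 at the transition state and N8-C5 with a bond order of 0.30. Around them you find N7-N1 with a bond order of 1.30, N1-N8 with a bond order of 1.33 and C4-C5 with a bond order of 2.39. The two forming bonds have made 30% of their change in bond order on average. The blind forecast that the transition state would be central does not hold: the transition state is early. As for the course of the path, along the path the bonds change in one stage.

Has charge moved between the molecules? In the calculation, partner A has given up 0.10 e of charge at the transition state, and partner B has taken up 0.10 e of charge at the transition state. Which pair of frontier orbitals lies closer in energy? The gap from the HOMO of partner B to the LUMO of partner A at B3LYP-D3(BJ)/def2-SVP, 7.1 eV, is larger than the gap from the HOMO of partner A to the LUMO of partner B at B3LYP-D3(BJ)/def2-SVP, 5.6 eV.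

Now for the energies. Energies are given in electronic energy at ωB97M-V/def2-TZVP//B3LYP-D3(BJ)/def2-SVP in the gas phase, unless something else is named, and a barrier is counted from the complex of the two partners. Across the whole step the calculation gives a reaction energy in electronic energy between the minima at the two ends of the path at ωB97M-V/def2-TZVP//B3LYP-D3(BJ)/def2-SVP in the gas phase that comes to -47.9 kcal/mol. How high is the climb? In the calculation, the barrier in electronic energy above the complex of the two partners in the gas phase, always with the saddle point and the minima on both sides as optimised at B3LYP-D3(BJ)/def2-SVP, comes to 17.3 kcal/mol at B3LYP-D3(BJ)/def2-SVP, 16.8 kcal/mol at M06-2X/6-311+G(d,p), 15.9 kcal/mol at PBE0-D3(BJ)/def2-SVP, 19.4 kcal/mol at ωB97X-D/def2-SVP and 18.4 kcal/mol at ωB97M-V/def2-TZVP. The blind forecast of 15.0 kcal/mol for the barrier in electronic energy above the complex of the two partners at ωB97M-V/def2-TZVP//B3LYP-D3(BJ)/def2-SVP in the gas phase was 3.4 kcal/mol too low.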